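`N#[C:8][C@H:6](O)[C@@H:4](N)[C:1](=O)O`

A cyano group and a hydroxyl group stand on C6, and an amino group and a carboxylic acid group stand on C4. Each of these two carbons also bears one hydrogen, and a single bond joins them, so the four carbons C8, C6, C4 and C1 make an open chain in which both inner carbons are stereocentres as drawn. The reactant `N#C[C@H](O)[C@@H](N)C(=O)O` holds no ring. The step as drawn is `N#[C:8][C@H:6](O)[C@@H:4](N)[C:1](=O)O>>N/[CH:4]=[CH:6]/O.N#[C:8][C:1](=O)O`.

The steps of its class are taken from two public data sets and computed anew: those in which the same pattern of bonds between the same elements forms, breaks and changes in order.

Which bonds change? Two carbon-carbon bonds break and one forms. C6-C8 breaks, so the cyano group leaves C6. C4-C1 breaks, so the carboxylic acid group leaves C4. C1-C8 forms, so the carbon of the cyano group becomes bonded to the carbon of the carboxylic acid group.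

Which atoms stay out of the change? The triple bond of the cyano group stays as drawn on both sides, and so do the two carbon-oxygen bonds at C1. The hydroxyl group stays on C6, the amino group stays on C4, and each hydrogen stays on the atom that bears it in the reactant.

What do the reacting atoms make at the saddle point? There C1, C4, C6 and C8 form a ring of four atoms.

What is new in the products? One molecule has become two. C6-C4 rises to a double bond, and the stereocentres at C4 and C6 are gone. That bond stands in `N/C=C/O`, where each of its two carbons bears one hydrogen and one of the two groups it kept. The new C1-C8 bond stands in `N#CC(=O)O`, which carries the cyano group directly on the carboxylic acid carbon.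

On geometries from B3LYP-D3(BJ)/def2-SVP throughout: electronic energies in the gas phase, with barriers from the minimum at the reactant end of the path.

At M06-2X/def2-TZVP this step's barrier is 78.0 kcal/mol, at ωB97M-V/def2-TZVP 76.8 kcal/mol: a move by -1.2 kcal/mol.

For that change the class's median is +0.6 kcal/mol over 413 steps computed alike; eight of ten lie between -0.9 kcal/mol and +1.7 kcal/mol; this step lies under the lower end of that span.

Add the class's median to a barrier at M06-2X/def2-TZVP: in eight of ten or more of these steps the sum lay within 1.5 kcal/mol of the barrier at ωB97M-V/def2-TZVP; on a next step of the class allow for as much.

This step's own sum, 78.6 kcal/mol, misses its barrier at ωB97M-V/def2-TZVP by 1.8 kcal/mol: more than the allowance; taken as it is, the barrier at M06-2X/def2-TZVP misses that at ωB97M-V/def2-TZVP by 1.2 kcal/mol; this step is one of the 413 steps counted.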